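`C/[C:5]([C:4](=O)[C:7](N)(O)O)=[CH:6]/O`

Two bonds carry this reaction: C7-C6 forms and C7-C4 breaks. Which other reactions change the same two bonds, and what can they tell about the height of this one? Before that question can be taken up, the case itself has to be read with care.

The reactant is `C/[C:5]([C:4](=O)[C:7](N)(O)O)=[CH:6]/O` and the product is `C[C:5](=[C:4]=O)[CH:6](O)[C:7](N)(O)O`. In the reactant C7 bears an amino group and two hydroxyl groups and is joined to the carbonyl carbon C4. C4 is joined to C5, which bears a methyl group, and C5 is doubly bonded to C6, which bears a hydroxyl group. In the product C7 has left C4 and sits on C6. C5-C6 drops to a single bond, and C4-C5 rises to a double bond, so C4 ends as the middle carbon of a ketene unit. C7 travels from one end of the three-carbon chain to the other, and at the transition state the reacting atoms form a ring of four atoms.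

How high is the climb? An energy needs its convention, and here what follows is electronic energy at ωB97M-V/def2-TZVP on geometries from B3LYP-D3(BJ)/def2-SVP in the gas phase wherever nothing else is named, with each barrier counted from the minimum at the reactant end of the path. For this migration the calculation finds a barrier of 88.2 kcal/mol in electronic energy above the minimum at the reactant end of the path at ωB97M-V/def2-TZVP//B3LYP-D3(BJ)/def2-SVP in the gas phase. And where does the path end? The product side gives a reaction energy of 8.6 kcal/mol in electronic energy between the minima at the two ends of the path at ωB97M-V/def2-TZVP//B3LYP-D3(BJ)/def2-SVP in the gas phase.

Now back to the opening question: what has to be known about the other reactions before their numbers may be used?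

What makes these reactions one class: C7-C6 forms, C7-C4 breaks, and C4-C5 and C5-C6 change their bond order; one reactant molecule; the RGD1 data set, computed anew at B3LYP-D3(BJ)/def2-SVP. Nothing else is shared by rule. The numbers of the class are counted over 55 of the reactions of this class from the RGD1 data set that we have computed anew, each with a path of our own that joins its two ends.

What does this set offer as an anchor? It has a median barrier of the class of 66.0 kcal/mol in electronic energy above the minimum at the reactant end of the path. How wide is the spread below it? One marker is a 10th-percentile barrier of the class of 47.8 kcal/mol. The reaction energies of the set give a median reaction energy of the class of 6.2 kcal/mol in electronic energy.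

What does the card say for the present case when that case is held back? Here the class card's estimate of 65.7 kcal/mol for the barrier in electronic energy above the minimum at the reactant end of the path at ωB97M-V/def2-TZVP//B3LYP-D3(BJ)/def2-SVP in the gas phase, made without this reaction, came out 22.5 kcal/mol too low. How well does such a procedure do over the set itself? The count yields a mean absolute error of 13.1 kcal/mol for the card's own estimate of the barrier in electronic energy (the median of the other members), each member left out in turn.

The lengths remain. Where do the two changing bonds stand at the saddle points of the set? For the new bond there is a 10th-percentile C7-C6 length of 1.73 Å at the transition states of the class and a 90th-percentile C7-C6 length of 2.38 Å. For the breaking bond there is a 10th-percentile C7-C4 length of 1.76 Å. What comes of the same procedure for this reaction's geometry? For the forming bond, the class card's estimate of 1.95 Å for C7-C6 at the transition state, made without this reaction, came out 0.47 Å too short. For the breaking bond, the class card's estimate of 1.94 Å for C7-C4 at the transition state, made without this reaction, came out 0.24 Å too short. The optimised saddle point of this reaction has 2.42 Å for C7-C6 and 2.18 Å for C7-C4 at the transition state.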